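Bonds to make and break, straight off the drawing `F[C:6][F:8].FC(F)(F)OC[C:1]#[CH:9]>>FC(F)(F)OC[C:1]1=[CH:9][C@:6]1(F)[F:8]`: C6-C9 and C6-C1 are the two new ones, and the list of bonds that break is empty. C9-C1 stays in place and drops to a double bond. F8-C6 is a single bond in both drawings.

Now the partners, one at a time. The carbene `F[C:6][F:8]` is a difluorocarbene: one carbon, C6, carrying two fluorines and nothing else, F8 being the labelled fluorine. The alkyne `FC(F)(F)OC[C:1]#[CH:9]` has C1 and C9 as the two ends of its triple bond. C9 is the terminal carbon, with one hydrogen on it. C1 carries a methylene, the methylene carries an oxygen, and the oxygen carries the trifluoromethyl group.

The product `FC(F)(F)OC[C:1]1=[CH:9][C@:6]1(F)[F:8]` is a cyclopropene, a three-membered ring of C1, C9 and C6, with the double bond between C1 and C9 inside the ring. The oxygen and the trifluoromethyl group stand outside the ring, and no bond to them changes.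

Bond count, atom by atom, for my own checking. C6 goes from two bonds to four: its two fluorines stay, and C1 and C9 join them. C9 starts with the triple bond and its hydrogen, and in the product it has the double bond, C6-C9 and the same hydrogen. C1 starts with the triple bond and the bond to the methylene, and in the product it has the double bond, C6-C1 and that same methylene. So everything that happens here happens at three carbons, and the side chain comes along unchanged.

Next question: how high is the barrier for this step?

Energies are electronic, at B3LYP-D3(BJ)/def2-SVP; the barrier is counted from the complex of the two partners; each number in a solvent rests on single points at the gas-phase geometries and is set against the gas phase; 0.5 kcal/mol or less counts as about the same. The calculation gives a barrier of 7.5 kcal/mol in the gas phase. The conductor-like model raises the barrier by 0.5 kcal/mol in acetonitrile and raises it by 0.3 kcal/mol in toluene: both count as about the same as in the gas phase. SMD lowers the barrier by 0.7 kcal/mol in acetonitrile and lowers it by 1.0 kcal/mol in toluene. Between the conductor-like model and SMD the barrier differs most for toluene: by 1.3 kcal/mol, SMD's being the lower. By charge is meant the IAO charge. The labelled atoms are C6 and F8 of the difluorocarbene and C1 and C9, the two alkyne carbons: C6-C9 and C6-C1 form at C6, and C9-C1 drops to a double bond. At the transition state the labelled atoms bear about as much charge, signs aside, as at the reactant end of the path. Of every 100 steps computed alike whose labelled atoms bear about as much charge, signs aside, at the transition state, acetonitrile in the conductor-like model lowers the barrier in 48, leaves it about the same in 35 and raises it in 17: this step is one of the 35 with about the same barrier; in SMD acetonitrile lowers this step's barrier.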